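Let us start with what stands on the board: `C=[CH:2][N:4]=O.N[NH2:1]>>C=[CH2:2].N[NH:1][N:4]=O`. In `C=[CH:2][N:4]=O` the carbon C2 is joined to a methylene end through its double bond, and its other heavy neighbour is N4, which holds an oxygen through a double bond of its own. In `N[NH2:1]` the nitrogen N1 carries an amino group and the hydrogen H1.

Now we read across the arrow. H1-C2 forms and N1-N4 forms, while N1-H1 breaks and C2-N4 breaks. The nitrogen N4 with its oxygen and the hydrogen H1 trade places, and the molecules we write on the right are `C=[CH2:2]` and `N[NH:1][N:4]=O`. At the saddle point, C2, N4, N1 and H1 make up a ring of four atoms.

We have that saddle point and the minima on both sides optimised at B3LYP-D3(BJ)/def2-SVP. Every other level on the board is a single point on those geometries. How high is this saddle point at each level? And how far apart do the numbers stand?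

Unless something else is named, an energy here is an electronic energy at B3LYP-D3(BJ)/def2-SVP in the gas phase, and a barrier is counted from the separated molecules. The calculation starts our column with a barrier of 48.9 kcal/mol in electronic energy above the separated molecules at B3LYP-D3(BJ)/def2-SVP in the gas phase. The next entry in the column is a barrier of 52.6 kcal/mol in electronic energy above the separated molecules at B3LYP/def2-SVP//B3LYP-D3(BJ)/def2-SVP in the gas phase. Below it we write a barrier of 66.6 kcal/mol in electronic energy above the separated molecules at M06-2X/def2-TZVP//B3LYP-D3(BJ)/def2-SVP in the gas phase. The last single point gives us a barrier of 65.4 kcal/mol in electronic energy above the separated molecules at ωB97M-V/def2-TZVP//B3LYP-D3(BJ)/def2-SVP in the gas phase.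

What about the two ends of the arrow, the starting pair against the pair on the right? A second column opens with a reaction energy in electronic energy between the separate, relaxed molecules of the two sides at B3LYP-D3(BJ)/def2-SVP in the gas phase that comes to -13.7 kcal/mol. Beneath that entry stands a reaction energy in electronic energy between the separate, relaxed molecules of the two sides at B3LYP/def2-SVP//B3LYP-D3(BJ)/def2-SVP in the gas phase that comes to -13.6 kcal/mol. Next we write a reaction energy in electronic energy between the separate, relaxed molecules of the two sides at M06-2X/def2-TZVP//B3LYP-D3(BJ)/def2-SVP in the gas phase that comes to -9.4 kcal/mol. The column closes with a reaction energy in electronic energy between the separate, relaxed molecules of the two sides at ωB97M-V/def2-TZVP//B3LYP-D3(BJ)/def2-SVP in the gas phase that comes to -9.9 kcal/mol.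

Now we return to the barrier and take the shifts against the geometry's own level, in the same order as our column. At B3LYP-D3(BJ)/def2-SVP, in electronic energy, the D3(BJ) dispersion term lowers the barrier, counted from the separated molecules, by 3.7 kcal/mol. Turning to the next entry, in electronic energy in the gas phase, the change from B3LYP-D3(BJ)/def2-SVP to M06-2X/def2-TZVP//B3LYP-D3(BJ)/def2-SVP raises the barrier, counted from the separated molecules, by 17.6 kcal/mol. For the last entry on the board, in electronic energy in the gas phase, the change from B3LYP-D3(BJ)/def2-SVP to ωB97M-V/def2-TZVP//B3LYP-D3(BJ)/def2-SVP raises the barrier, counted from the separated molecules, by 16.4 kcal/mol.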